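`Fc1cc(F)cc([C:3]2=[CH:9][C:4](=[O:7])[C:10](=[O:1])[O:5]2)c1>>Fc1cc(F)cc([C:3]([CH:9]=[C:4]=[O:7])=[O:5])c1.[C-:10]#[O+:1]`

`FC(F)[C:3]1=[CH:9][C:4](=[O:7])[C:10](=[O:1])[O:5]1>>FC(F)[C:3]([CH:9]=[C:4]=[O:7])=[O:5].[C-:10]#[O+:1]`

The two reactions drawn here belong to one class: read from left to right, each is a loss of carbon monoxide from a furan-2,3-dione to an alpha-oxoketene.

Both the 3,5-difluorophenyl member and the difluoromethyl member start from the same kind of ring: five-membered, with four carbon atoms and one oxygen atom. Read from the ring oxygen O5, it runs through C3, C9, C4 and C10 and closes back on O5. C3 and C9 share the ring's carbon-carbon double bond. C4 is a ketone carbon, double-bonded to O7 and lying between C9 and C10. C10 is the carbonyl carbon of a cyclic ester, double-bonded to O1 and single-bonded to O5. In both reactions, O5-C10 and C10-C4 break, and no bond forms between atoms that were apart. The ring opens, and C10 leaves with O1 as carbon monoxide. In the chain that remains, O5-C3 rises to a double bond, C9-C3 drops to a single bond, and C4-C9 rises to a double bond; in the carbon monoxide, C10-O1 rises to a triple bond.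

The one group that is changed stands on C3. In the 3,5-difluorophenyl member, C3 bears a benzene ring with fluorine atoms at both meta positions. In the difluoromethyl member, C3 bears one carbon with two fluorine atoms and one hydrogen. C3 belongs to neither breaking bond, but it is bonded to O5, which loses its bond to C10. Each reaction gives carbon monoxide and an alpha-oxoketene, in which C3 is a ketone carbon that keeps its group and is bonded to the ketene carbon C9.

Every barrier below is an electronic energy in the gas phase; no lower barrier is named where the two lie within 1.0 kcal/mol; both members' barriers are counted from the reactant at its lowest located minimum; each structure is the one optimised at B3LYP-D3(BJ)/def2-SVP, whatever the level of its energy.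

At M06-2X/def2-TZVP the barrier is 28.5 kcal/mol for the 3,5-difluorophenyl member and 25.2 kcal/mol for the difluoromethyl member: the difluoromethyl member has the lower one, by 3.3 kcal/mol.

The 3,5-difluorophenyl member's barrier stands at 27.3 kcal/mol and the difluoromethyl member's at 24.6 kcal/mol at ωB97M-V/def2-TZVP, a gap of 2.7 kcal/mol with the difluoromethyl member as the lower.

Between M06-2X/def2-TZVP and ωB97M-V/def2-TZVP the two barriers move by -1.2 kcal/mol (the 3,5-difluorophenyl member) and -0.6 kcal/mol (the difluoromethyl member); the gap between the two, counted as the difluoromethyl member's barrier less the 3,5-difluorophenyl member's, changes from -3.3 kcal/mol to -2.7 kcal/mol, by 0.6 kcal/mol.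

Across 345 counted pairs of 238 reactions in this class, the same change of level moves a barrier by 1.2 kcal/mol in the median and a pair's gap by 0.2 kcal/mol, sizes without sign; eight of ten gaps move by 0.6 kcal/mol or less; of the 196 pairs whose gap is called at M06-2X/def2-TZVP, the order is kept at ωB97M-V/def2-TZVP by 186, turned round by none and too close to call for 10; this pair is one of those counted.

Where a further pair of the class comes in, carry the gap over from M06-2X/def2-TZVP to ωB97M-V/def2-TZVP unchanged and allow 0.6 kcal/mol, which covers eight cases of ten; a single barrier is another matter: its median move, 1.2 kcal/mol, is at least twice the gap's, 0.2 kcal/mol; how true either level is lies outside these numbers.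

With 0.6 kcal/mol, the move of this pair's gap lies within the 0.6 kcal/mol that eight of ten keep; the order of the two holds, with the difluoromethyl member the lower at M06-2X/def2-TZVP as at ωB97M-V/def2-TZVP.

How often such an estimate holds was counted on some computed cases of the class; for further cases it may hold less often.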